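`O=[C:6]=[CH:3]F.CCOC[CH:8]=[O:2]`

The fluorine sits on C3, the terminal carbon of the ketene `O=[C:6]=[CH:3]F`. C3 also carries one hydrogen and is double-bonded to C6, the central carbon, which holds the ketene oxygen. The partner is the aldehyde `CCOC[CH:8]=[O:2]`. Its carbonyl carbon is C8, double-bonded to O2, and C8 carries one hydrogen and the ethoxymethyl group. That chain runs from C8 through a methylene carbon to the ether oxygen and on to an ethyl group. Neither partner carries a formal charge as drawn.

With the labels in place, the reaction is `O=[C:6]=[CH:3]F.CCOC[CH:8]=[O:2]>>CCOC[C@H:8]1[C@H:3](F)[C:6](=O)[O:2]1`. Two bonds form: C3-C8 joins the partners at carbon, and C6-O2 joins the aldehyde oxygen to the central ketene carbon. C3-C6 drops to a single bond, and C8-O2 drops to a single bond. Every atom keeps the neighbours it started with. Each product is a lactone with a four-membered ring. That ring runs from O2 to C6, on to C3, on to C8 and back to O2, and the ketene oxygen stays on C6 as the lactone carbonyl oxygen.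

The fork lies in the relative arrangement of two substituents on neighbouring ring atoms: the fluorine on C3 and the ethoxymethyl group on C8. Both paths make and break the same bonds, and they go by the names of their products. The trans lactone path ends at `CCOC[C@@H]1OC(=O)[C@H]1F`, and the cis lactone path ends at `CCOC[C@H]1OC(=O)[C@H]1F`.

The forecaster reasoned that the two partners would approach roughly perpendicular to each other. It argued that the fluorine on C3 would be forced to one side of the forming ring. The forecaster thought that fluorine would be too small to matter much, and that the flexible ethoxymethyl group could swing out of the way. The geometry of the approach should then decide the outcome, with the substituents on C3 and C8 expected to end on the same face. The forecaster also reasoned that fluorine would make C3 a better acceptor late in the closure, and that this would favour the cis arrangement, though casting C3 as an acceptor is probably mistaken, since it is the ketene's nucleophilic carbon and donates to C8. The forecaster expected that the cis lactone path would have the lower barrier, and that the gap would be small.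

What follows is electronic energy at ωB97M-V/def2-TZVP on geometries from B3LYP-D3(BJ)/def2-SVP in the gas phase wherever nothing else is named, with each barrier counted from the separated molecules. On the barriers themselves, the blind forecast that the cis lactone path would have the lower barrier holds: the barrier in electronic energy above the separated molecules at ωB97M-V/def2-TZVP//B3LYP-D3(BJ)/def2-SVP in the gas phase on the trans lactone path, 13.9 kcal/mol, is higher than that on the cis lactone path, 12.6 kcal/mol. The blind forecast of 1.5 kcal/mol for the gap by which the cis lactone path would lie below the other, both barriers taken in electronic energy above the separated molecules at ωB97M-V/def2-TZVP//B3LYP-D3(BJ)/def2-SVP in the gas phase, came out 0.2 kcal/mol too large, which counts as a hit.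

In the calculation, the barrier in electronic energy above the separated molecules at ωB97M-V/def2-TZVP//B3LYP-D3(BJ)/def2-SVP in the gas phase of the cis lactone path lies 1.3 kcal/mol below that of the trans lactone path. At ωB97M-V/def2-TZVP, the cis lactone path is favoured over the trans lactone path, of the paths computed. The levels tried divide on this verdict. Taken at the level that supplied the geometries, the barrier in electronic energy above the separated molecules at B3LYP-D3(BJ)/def2-SVP in the gas phase on the trans lactone path, 8.7 kcal/mol, and that on the cis lactone path, 7.8 kcal/mol, are about the same. For the overall change, the reaction energy in electronic energy between the separate, relaxed molecules of the two sides at ωB97M-V/def2-TZVP//B3LYP-D3(BJ)/def2-SVP in the gas phase on the trans lactone path, -46.2 kcal/mol, and that on the cis lactone path, -45.5 kcal/mol, are about the same.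

Where do the two transition states part company? The charges are IAO charges and the bond orders are of Wiberg's kind, in the IAO basis, at B3LYP-D3(BJ)/def2-SVP. In common, the transition state is early in both paths, and the two paths are about the same in the share of its change in bond order that C3-C8 has made, the charge on C3 and the charge on C6, all at the transition state. One bond separates the two structures: the share of its change in bond order that C6-O2 has made at the transition state of the cis lactone path, 34%, is smaller than that at the transition state of the trans lactone path, 44%. The oxygen of that bond separates them too: the charge on O2 at the transition state of the cis lactone path, -0.40 e, is more negative than that at the transition state of the trans lactone path, -0.33 e. The other atom of the aldehyde carbonyl shows a charge of 0.20 e on C8 at the transition state of the trans lactone path, beside a charge of 0.22 e on C8 at the transition state of the cis lactone path.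

Does the charge on O2 at the transition state go along with the barrier here?

In this pair the lower barrier in electronic energy above the separated molecules at ωB97M-V/def2-TZVP//B3LYP-D3(BJ)/def2-SVP in the gas phase goes with the more negative charge on O2 at the transition state.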